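In the six-membered ring ketone `C[C:1]1=[CH:5]CCCC1=O`, the alkene carbon C1 carries the methyl group and is bonded directly to the carbonyl carbon, while the other alkene carbon, C5, carries a hydrogen and is bonded to a ring methylene. Its partner `[CH:2]#[N+:4][O-:3]` is a chain of three heavy atoms: C2, which carries a hydrogen, the positively charged N4 in the middle, and the negatively charged O3 at the other end. C2 and O3 are the atoms that must bond to the alkene, and there are two ways to pair them with C1 and C5. Path 1 is `[CH:2]#[N+:4][O-:3].C[C:1]1=[CH:5]CCCC1=O>>C[C@:1]12C(=O)CCC[C@H:5]1[O:3][N:4]=[CH:2]2`: C2-C1 forms and O3-C5 forms. Path 2 is `[CH:2]#[N+:4][O-:3].C[C:1]1=[CH:5]CCCC1=O>>C[C@@:1]12C(=O)CCC[C@@H:5]1[CH:2]=[N:4][O:3]2`: C2-C5 forms and O3-C1 forms. On both paths C1-C5 drops to a single bond, C2-N4 drops from a triple to a double bond, and a new ring of five atoms closes onto the six-membered ring. In the product of path 1, `C[C@@:1]12[CH:2]=[N:4][O:3][C@@H:5]1CCCC2=O`, C1 is bonded to C2 and the carbonyl carbon; in the product of path 2, `C[C@:1]12[O:3][N:4]=[CH:2][C@H:5]1CCCC2=O`, C1 is bonded to O3 and the carbonyl carbon.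

From these structures the ketone would be expected to pull density out of the double bond. The forecaster reasoned that C5 would then be the electrophilic site and that C1 would be the end where the bonding orbital of the alkene would be concentrated. It reasoned that C2 would be the electrophilic end of the partner and O3 its nucleophilic end. The forecaster judged that the matched pairing would be O3 to C5 and C2 to C1, the pairing of path 1. The forecaster thought that the methyl group on C1 should reinforce this pairing by pushing a little more density onto C1, which is probably mistaken, as a methyl group tends to push an alkene's π density towards the far carbon, here C5. The forecaster thought that building the quaternary centre at C1 through a carbon-carbon bond would cost path 1 something. The forecaster argued that the electronic matching should still win. The forecaster expected that path 1 would have the lower barrier.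

Unless something else is named, an energy here is an electronic energy at ωB97M-V/def2-TZVP on geometries from B3LYP-D3(BJ)/def2-SVP in the gas phase, and a barrier is counted from the separated molecules. The blind forecast that path 1 would have the lower barrier does not hold: the barrier in electronic energy above the separated molecules at ωB97M-V/def2-TZVP//B3LYP-D3(BJ)/def2-SVP in the gas phase on path 2, 14.4 kcal/mol, and that on path 1, 13.4 kcal/mol, are about the same.

Both transition states hold the reacting atoms in a ring of five atoms. The optimised structures place C2-C1 at 2.19 Å and O3-C5 at 2.29 Å at the transition state of path 1. Path 2 has C2-C5 at 2.14 Å and O3-C1 at 2.50 Å at the transition state of path 2. Returning to the two barriers, the barrier in electronic energy above the separated molecules at ωB97M-V/def2-TZVP//B3LYP-D3(BJ)/def2-SVP in the gas phase of path 1 and that of path 2 lie 1.0 kcal/mol apart, which counts as about the same. Path 1 and path 2 lie too close to name a winner.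

What sets the two saddle points apart? Charges are IAO charges and bond orders are Wiberg bond orders in the IAO basis, at B3LYP-D3(BJ)/def2-SVP. For the two new bonds of path 2, at the transition state of path 2, O3-C1 is less advanced than C2-C5. As for the position along each path, the transition state is early in both paths. At the carbon end of the three-atom partner, the charge on C2 at the transition state of path 2, -0.15 e, is more negative than that at the transition state of path 1, -0.12 e. At its oxygen end, the charge on O3 at the transition state of path 2, -0.30 e, and that at the transition state of path 1, -0.32 e, are about the same. For the overall change from the separate molecules to the two ring products, the reaction energy in electronic energy between the separate, relaxed molecules of the two sides at ωB97M-V/def2-TZVP//B3LYP-D3(BJ)/def2-SVP in the gas phase on path 2, -44.6 kcal/mol, and that on path 1, -43.8 kcal/mol, are about the same. Finally, for the two barriers, the barrier in electronic energy above the separated molecules at B3LYP-D3(BJ)/def2-SVP in the gas phase on path 2, 9.1 kcal/mol, and that on path 1, 9.5 kcal/mol, are about the same.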